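Shown `COC(=O)C1=C(C)N(c2cccc(OC)c2)C(=O)/C1=C\c1ccnc[c:3]1[O-:2].Fc1ccc([CH2:4][Br:6])cc1>>COC(=O)C1=C(C)N(c2cccc(OC)c2)C(=O)/C1=C\c1ccnc[c:3]1[O:2][CH2:4]c1ccc(F)cc1.[Br-:6]`, the forecaster reasoned that O2 would attack C4 and that bromide would leave as the ether formed. This is a substitution of halide by an aryloxide.

How willing is that oxygen to attack? The forecaster judged O2 a poor nucleophile for an anion. It reasoned that the pyridine ring would draw charge away from O2. The forecaster thought the charge would also spread through the exocyclic alkene into the lactam carbonyl and, mistakenly, into the ester group, which is cross-conjugated and cannot take it up by resonance. Gathering that charge back onto O2 should raise the barrier.

What does the electrophile offer? The forecaster expected the benzylic position to stabilise the transition state through overlap of its ring with the two changing bonds. Bromide should be a good leaving group. The para fluorine should have little net effect. The forecaster concluded that the electrophile would offset only part of the cost. The forecaster assumed that lost contacts and entropy would add to the free-energy barrier as the partners drew tighter.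

And the geometry? The forecaster thought the reaction would be only moderately exothermic, given how stabilised the starting anion would be. A weak and stabilised nucleophile with only moderate driving force should give a central transition state. The forecaster pictured the carbon-bromine bond stretched beyond its normal length and the carbon-oxygen bond well above its final length.

What has to be known now is the height of the barrier, and that needs a setting: the measure is free energy (298 K, 1 atm, low modes after Grimme) in the gas phase, the zero the complex of the two partners, save where noted. OrbMol v2, a neural network potential, gave the geometries and energies. The calculation arrives at a barrier that comes to 13.7 kcal/mol. The blind forecast of 15.0 kcal/mol for the barrier lies 1.3 kcal/mol over the calculated value. Only one starting conformer was followed.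

How much bonding do the changing bonds carry? GFN2-xTB supplied the Wiberg bond orders and the charges. The optimised structure holds O2-C4 with a bond order of 0.25 at the transition state, C4-Br6 with a bond order of 0.52 and C3-O2 with a bond order of 1.36. Where does the charge go? The substrate has given up charge at the transition state, and the fluorobenzyl bromide has taken up charge at the transition state.

Then the lengths, beginning with the bond that breaks: the calculation has C4-Br6 measuring 1.98 Å at the reactant end of the path and C4-Br6 measuring 2.43 Å at the transition state. The forecast of 2.42 Å for C4-Br6 is 0.01 Å shorter than the calculated value. And the bond that forms? The computed geometries give O2-C4 measuring 1.44 Å at the product end of the path and O2-C4 measuring 2.11 Å at the transition state. The forecast of 2.02 Å for O2-C4 is 0.09 Å shorter than the calculated value. The potential's training target was ωB97M-V/def2-TZVPD, which it reproduces approximately.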